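`CCC[NH2+:5][BH3-:9].C1CC1[N:1]=[CH2:7]>>CCC[NH:5][BH2:9].C1CC1[NH:1][CH3:7]`

`c1ccc([NH2+:5][BH3-:9])cc1.C1CC1[N:1]=[CH2:7]>>c1ccc([NH:5][BH2:9])cc1.C1CC1[NH:1][CH3:7]`

As drawn, from left to right, either reaction is a transfer of two hydrogens from an amine borane to an imine.

What stays the same in the propyl member and the phenyl member is the imine. It has a methylene carbon, C7, double-bonded to N1, and N1 carries a cyclopropyl group, a three-membered carbon ring. The core of the amine borane is also shared: N5 is bonded to the boron atom B9, with a positive formal charge drawn on N5 and a negative one on B9. H5 sits on N5 and H9 sits on B9. H5-N5 breaks and H5-N1 forms; B9-H9 breaks and H9-C7 forms. C7-N1 drops to a single bond.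

The one group that is changed sits on N5: the propyl member has a straight propyl chain there, and the phenyl member has a phenyl ring joined through one ring carbon. N5 loses its bond to H5, which puts the changed group directly on a reacting atom and one bond away from B9. One product is the same in both members: an amine whose N1 carries the former H5, the cyclopropyl group and a methyl group built from C7 and the former H9. The other is a neutral aminoborane, in which N5 keeps B9, its propyl or phenyl group and one hydrogen, and B9 keeps two hydrogens.

No structure is optimised anew for the other kind of energy: geometries and harmonic frequencies are those of B3LYP-D3(BJ)/def2-SVP; the numbers compared are barriers at B3LYP-D3(BJ)/def2-SVP in the gas phase; either member's barrier starts from the separated molecules; at 1.0 kcal/mol or less a gap counts as too close to call; for the free energies every molecule counts as an ideal gas at 1 atm and 298.15 K; two freely moving molecules have become one body at the saddle point, which trades translation and rotation for vibration, and the free energy counts this trade where the electronic energy does not.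

In electronic energy the barrier is 6.4 kcal/mol for the propyl member and 3.9 kcal/mol for the phenyl member, a gap of 2.5 kcal/mol with the phenyl member as the lower.

The propyl member comes to a barrier of 17.1 kcal/mol in free energy, the phenyl member to one of 14.1 kcal/mol; between the two lies a gap of 3.0 kcal/mol, the phenyl member being the lower.

The change from electronic energy to free energy moves the propyl member's barrier by +10.7 kcal/mol and the phenyl member's by +10.2 kcal/mol; the gap, the phenyl member's barrier less the propyl member's, goes from -2.5 kcal/mol to -3.0 kcal/mol: a move of 0.5 kcal/mol.

Across 75 counted pairs of 80 reactions in this class, the median size of a barrier's move is 10.5 kcal/mol, that of a gap's move 0.5 kcal/mol; 0.9 kcal/mol or less is the move of eight gaps in ten; of the 43 pairs with a called gap in electronic energy the order is the same in free energy for 32, the other way round for none and too close to call for 11; the class's count takes in this pair too.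

Where a further pair of the class comes in, what the gap is in electronic energy serves as the estimate in free energy, and eight of ten stay within 0.9 kcal/mol of that; a single barrier is another matter: its median move, 10.5 kcal/mol, is at least twice the gap's, 0.5 kcal/mol; what is counted is what the change of the kind of energy does to a pair's gap, not the error of the harmonic treatment.

For this pair the gap's move is 0.5 kcal/mol: within the 0.9 kcal/mol that covers eight cases of ten; the phenyl member has the lower barrier in electronic energy and in free energy alike: the order holds.

How often such an estimate holds was counted on some computed cases of the class; for further cases it may hold less often.

On the same geometries the more reliable ωB97M-V/def2-TZVP gives electronic barriers of 15.1 kcal/mol for the propyl member and 12.0 kcal/mol for the phenyl member.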